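`CC/[N:8]=[C:2](\C)[O:9][C:7](=O)c1ccncc1`

In both reactions an ethyl group sits on N8, N8 is double-bonded to C2, C2 carries a methyl group and O9, and O9 is bound to the carbonyl carbon C7. For the 4-pyridyl member the drawing is `CC/[N:8]=[C:2](\C)[O:9][C:7](=O)c1ccncc1>>CC[N:8]([C:2](C)=[O:9])[C:7](=O)c1ccncc1`. Read from left to right, it moves the acyl group from oxygen to nitrogen: N8-C7 forms and O9-C7 breaks. C2-O9 rises to a double bond, and C2-N8 drops to a single bond. The product carries two carbonyl groups on N8.

One group differs, the one on C7. The 4-pyridyl ring has its nitrogen across the ring from the carbon bound to C7. The other member has a chlorine on the ring carbon beside the carbon bound to C7: `CC/[N:8]=[C:2](\C)[O:9][C:7](=O)c1ccccc1Cl`. Each group is bonded directly to an atom that gains one bond and loses another. How high is the barrier with each group? What do the two bonds at C7 look like at each transition state? Where does each reaction end?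

The barrier comes first. The setting, unless another is named: electronic energy, ωB97M-V/def2-TZVP//B3LYP-D3(BJ)/def2-SVP, the gas phase, with a barrier measured from the reactant at its lowest located minimum. In the calculation, from the 2-chlorophenyl member to the 4-pyridyl member the barrier in electronic energy above the reactant at its lowest located minimum at ωB97M-V/def2-TZVP//B3LYP-D3(BJ)/def2-SVP in the gas phase goes up by 2.6 kcal/mol, from 17.9 kcal/mol to 20.5 kcal/mol.

Now the transition states. By bond order is meant the Wiberg bond order in the IAO basis, at B3LYP-D3(BJ)/def2-SVP. The varied group sits on C7, the atom shared by both bonds in question. The bond to ask about is O9-C7, the one that C7 loses, and then N8-C7, the one that it gains. How long is each, and how much of its change in bond order has each made, with one group and with the other? The two members are about the same in the N8-C7 distance, the O9-C7 distance, the mean share of their change in bond order that the two forming and breaking bonds have made and the synchronicity, all at the transition state.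

How do the two bonds stand against each other in the 4-pyridyl member? At the transition state of the 4-pyridyl member, O9-C7 and N8-C7 are about equally far along. And where on the path does the saddle point lie? The transition state is central in both members.

What remains is the end of the path. How much energy separates reactant and product with each group? For these two ends of the path, the reaction energy in electronic energy between the reactant and the product, each at its lowest located minimum at ωB97M-V/def2-TZVP//B3LYP-D3(BJ)/def2-SVP in the gas phase for the 4-pyridyl member, -14.2 kcal/mol, is higher than that for the 2-chlorophenyl member, -17.8 kcal/mol.

The barriers can also be read at the level used for the geometries. There, the barrier in electronic energy above the reactant at its lowest located minimum at B3LYP-D3(BJ)/def2-SVP in the gas phase for the 2-chlorophenyl member, 16.4 kcal/mol, is lower than that for the 4-pyridyl member, 19.6 kcal/mol.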